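`O=c1o[cH:9][cH:7][cH:3][cH:4]1.[CH:1]#[CH:2]>>O=C1O[C@H:9]2[CH:7]=[CH:3][C@@H:4]1[CH:1]=[CH:2]2`

`O=c1o[cH:9][cH:7][cH:3][cH:4]1.c1csc([C:1]#[CH:2])c1>>O=C1O[C@@H:9]2[CH:7]=[CH:3][C@H:4]1[C:1](c1cccs1)=[CH:2]2`

Each of the two reactions drawn here, read from left to right, is a Diels-Alder reaction of a 2-pyrone with an alkyne.

What stays the same in the hydrogen member, drawn first, and the 2-thienyl member, drawn second, is the pyrone and the set of reacting atoms. The pyrone is a six-membered ring of five carbons and one oxygen, with a carbonyl group on the ring carbon next to that oxygen. In both members the diene unit of this ring runs from C4, bonded to the carbonyl carbon, through C3 and C7 to C9, bonded to the ring oxygen. The alkyne supplies C1 and C2. Two bonds form, C4-C1 and C9-C2, and no bond breaks as drawn. C3-C7 rises to a double bond, while C4-C3 and C7-C9 each drop to a single bond. C1-C2 is triple in the alkyne and double in the product. The one group that is changed sits on C1, an atom that gains a bond: the hydrogen member has hydrogen there, the 2-thienyl member a 2-thienyl group. That group is a five-membered ring with one sulfur atom, attached through the carbon next to sulfur. Each product is a bridged lactone. Its carbocycle has six members and two carbon-carbon double bonds. The ester unit spans C4 and C9, and in the 2-thienyl member the group remains on C1.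

Both members' barriers are counted from the separated molecules; the barriers are given in electronic energy, all of them at B3LYP-D3(BJ)/def2-SVP; no lower barrier is named where the two lie within 1.0 kcal/mol; each structure is the one optimised in the gas phase, with the solvent model added by a single-point calculation.

In the gas phase the calculation gives 19.6 kcal/mol for the hydrogen member and 17.3 kcal/mol for the 2-thienyl member: the two lie 2.3 kcal/mol apart, and the 2-thienyl member has the lower barrier.

In a conductor-like polarizable continuum model of toluene one finds a barrier of 20.1 kcal/mol for the hydrogen member and of 17.7 kcal/mol for the 2-thienyl member; between the two lies a gap of 2.4 kcal/mol, the 2-thienyl member being the lower.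

Set against the gas phase, the conductor-like model of toluene moves the hydrogen member's barrier by +0.5 kcal/mol and the 2-thienyl member's by +0.4 kcal/mol; the 2-thienyl member's barrier less the hydrogen member's makes a gap of -2.3 kcal/mol before the change and of -2.4 kcal/mol after, a move of 0.1 kcal/mol.

Among 533 counted pairs that 315 reactions of the class form, 0.7 kcal/mol is the median size of a barrier's move and 0.2 kcal/mol that of a gap's; eight of ten gaps move by 0.5 kcal/mol or less; where the gap is called in the gas phase, in 344 pairs, the order holds in the conductor-like model of toluene in 320, turns in none and is too close to call in 24; the count takes in this pair too.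

Where a further pair of the class comes in, the gap in the conductor-like model of toluene is estimated as the gap in the gas phase, plus or minus 0.5 kcal/mol in eight cases of ten; a barrier by itself moves by 0.7 kcal/mol in the median, at least twice as far as a gap (0.2 kcal/mol); how true the continuum model is lies outside these numbers.

Here the gap moves by 0.1 kcal/mol, which is within the allowance of 0.5 kcal/mol; and the order stands: the lower barrier is the 2-thienyl member's in the gas phase and in the conductor-like model of toluene.

How often such an estimate holds was counted on some computed cases of the class; for further cases it may hold less often.

On the same geometries the more reliable ωB97M-V/def2-TZVP gives gas-phase barriers of 23.3 kcal/mol for the hydrogen member and 25.3 kcal/mol for the 2-thienyl member. By those values the hydrogen member has the lower barrier, the reverse of the order found above. In toluene, by the same solvent shifts as above, they become 23.8 kcal/mol for the hydrogen member and 25.7 kcal/mol for the 2-thienyl member, so there the hydrogen member has the lower barrier, the reverse of the order found above.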